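The nitrile oxide `N#C[C:8]#[N+:5][O-:2]` carries a cyano group on its carbon end, C8, and N5 links C8 to the oxygen end, O2. The alkene `[CH2:1]=[C:4](Br)C(=O)OC` has two distinct ends: C4 bears the bromine and the ester group, and C1 is a methylene end. Either end of the nitrile oxide can meet either end of the alkene, and two orientations arise from these structures. On the substituted carbon at carbon path, C8-C4 and O2-C1 form, as in `N#C[C:8]#[N+:5][O-:2].COC(=O)[C:4](Br)=[CH2:1]>>COC(=O)[C@:4]1(Br)[C:8](C#N)=[N:5][O:2][CH2:1]1`, and the product is `COC(=O)[C@@:4]1(Br)[CH2:1][O:2][N:5]=[C:8]1C#N`. On the substituted carbon at oxygen path, C8-C1 and O2-C4 form, as in `N#C[C:8]#[N+:5][O-:2].COC(=O)[C:4](Br)=[CH2:1]>>COC(=O)[C@@:4]1(Br)[O:2][N:5]=[C:8](C#N)[CH2:1]1`, and the product is `COC(=O)[C@:4]1(Br)[CH2:1][C:8](C#N)=[N:5][O:2]1`. Each product holds a ring of five atoms, and in each the former alkene bond between C4 and C1 drops to a single bond and the triple bond between C8 and N5 drops to a double bond.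

The forecaster reasoned that the bond to C8 would be the more demanding of the two new bonds. It thought that C8, flanked by the cyano group, would approach its partner closely. It reasoned that the slim oxygen end would tolerate a heavily substituted partner. Joining C8 to C4 should bring the cyano group, the bromine and the ester group into one region and should raise the barrier markedly. Joining C8 to the open methylene end would avoid this. The forecaster thought that both partners were electron poor and that orbital control would offer no strong counterweight. The forecaster expected that the substituted carbon at oxygen path would have the lower barrier, by a clear gap.

What follows is electronic energy at ωB97M-V/def2-TZVP on geometries from B3LYP-D3(BJ)/def2-SVP in the gas phase wherever nothing else is named, with each barrier counted from the separated molecules. The blind forecast that the substituted carbon at oxygen path would have the lower barrier holds: the barrier in electronic energy above the separated molecules at ωB97M-V/def2-TZVP//B3LYP-D3(BJ)/def2-SVP in the gas phase on the substituted carbon at oxygen path, 11.6 kcal/mol, is lower than that on the substituted carbon at carbon path, 13.7 kcal/mol. On the size of the gap, the blind forecast of 3.5 kcal/mol for the gap by which the substituted carbon at oxygen path would lie below the other, both barriers taken in electronic energy above the separated molecules at ωB97M-V/def2-TZVP//B3LYP-D3(BJ)/def2-SVP in the gas phase, came out 1.4 kcal/mol too large, which counts as a hit.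

The saddle points come next, each of them with the ester carbonyl group s-cis to the reacting double bond, and with the reacting atoms in a ring of five atoms. The bond orders are of Wiberg's kind, in the IAO basis, at B3LYP-D3(BJ)/def2-SVP. The optimised structure for the orientation that joins the two substituted carbons has C8-C4 at 2.24 Å and O2-C1 at 2.18 Å at the transition state of the substituted carbon at carbon path. On average the two forming bonds stand at 29% of their change in bond order, and at the transition state of the substituted carbon at carbon path, O2-C1 and C8-C4 are about equally far along. The other orientation has C8-C1 at 2.14 Å and O2-C4 at 2.51 Å at the transition state of the substituted carbon at oxygen path. On average the two forming bonds stand at 24% of their change in bond order, and at the transition state of the substituted carbon at oxygen path, O2-C4 is less advanced than C8-C1.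

Now the two barriers in direct comparison: the barrier in electronic energy above the separated molecules at ωB97M-V/def2-TZVP//B3LYP-D3(BJ)/def2-SVP in the gas phase of the substituted carbon at oxygen path lies 2.1 kcal/mol below that of the substituted carbon at carbon path. Of the two orientations, the substituted carbon at oxygen path is favoured over the substituted carbon at carbon path, of the paths computed.

What separates the saddle points can be asked one question at a time. On the balance between the two forming bonds, the synchronicity at the transition state of the substituted carbon at carbon path, 0.96, is larger than that at the transition state of the substituted carbon at oxygen path, 0.66. As for the position along the path, the transition state is early in both paths. On the product side, the reaction energy in electronic energy between the separate, relaxed molecules of the two sides at ωB97M-V/def2-TZVP//B3LYP-D3(BJ)/def2-SVP in the gas phase on the substituted carbon at carbon path, -47.9 kcal/mol, is higher than that on the substituted carbon at oxygen path, -50.8 kcal/mol. For the method behind the geometries, the barrier in electronic energy above the separated molecules at B3LYP-D3(BJ)/def2-SVP in the gas phase on the substituted carbon at oxygen path, 7.8 kcal/mol, is lower than that on the substituted carbon at carbon path, 10.2 kcal/mol.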